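`c1cc([SiH2:4][CH2:2][C:3]#[N:6])co1`

Silicon carries two hydrogens and a furan ring. Its fourth bond goes to the methylene carbon C2. C2 also carries the cyano group, with C3 triple-bonded to N6. The step as drawn is `c1cc([SiH2:4][CH2:2][C:3]#[N:6])co1>>c1cc([SiH2:4][N:6]=[C:3]=[CH2:2])co1`.

As drawn, from left to right, this step is a 1,3 shift of silicon from carbon to nitrogen in alpha-silyl nitriles.

I read two drawn changes: Si4-N6 forms and Si4-C2 breaks. In the drawn product, C2-C3 and C3-N6 are both double bonds.

What would one expect from the structures alone? The forecaster pictured silicon bridging C2 and N6 in the saddle point. It reasoned that silicon tolerates such bridging better than carbon would. It reasoned that the cyano unit would have to bend before nitrogen could reach silicon. It expected Si4-C2 to stretch along the way. The forecaster expected a barrier above facile room-temperature processes and below a homolytic cleavage.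

For the energy of the step, the forecaster argued that a silicon-nitrogen bond is stronger than a silicon-carbon bond. It reasoned that this gain would largely offset the loss of the nitrile unit. The forecaster judged ketenimines to be less stable than nitriles, and it expected the product to lie uphill of the reactant.

Now the height itself. The setting, unless another is named: electronic energy, ωB97M-V/def2-TZVP//B3LYP-D3(BJ)/def2-SVP, the gas phase, with a barrier measured from the reactant at its lowest located minimum.

The calculation places the saddle point at a 52.8 kcal/mol barrier at ωB97M-V/def2-TZVP//B3LYP-D3(BJ)/def2-SVP in the gas phase, in electronic energy, above the reactant at its lowest located minimum. The blind forecast of 37.0 kcal/mol for the barrier in electronic energy above the reactant at its lowest located minimum at ωB97M-V/def2-TZVP//B3LYP-D3(BJ)/def2-SVP in the gas phase was 15.8 kcal/mol too low.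

I take that bare electronic value as my reference and go through the other kinds of energy one at a time. Zero-point energy is the vibrational energy that a molecule keeps even at its lowest vibrational level. With that term I have a 51.4 kcal/mol barrier at ωB97M-V/def2-TZVP//B3LYP-D3(BJ)/def2-SVP in the gas phase, in electronic energy with zero-point energy, above the reactant at its lowest located minimum. Enthalpy comes next, and I write down a 51.1 kcal/mol barrier at ωB97M-V/def2-TZVP//B3LYP-D3(BJ)/def2-SVP in the gas phase, in enthalpy, above the reactant at its lowest located minimum. Harmonic free energy gives a 51.8 kcal/mol barrier at ωB97M-V/def2-TZVP//B3LYP-D3(BJ)/def2-SVP in the gas phase, in free energy (harmonic, 1 atm), above the reactant at its lowest located minimum. The Grimme treatment of low modes gives a 51.8 kcal/mol barrier at ωB97M-V/def2-TZVP//B3LYP-D3(BJ)/def2-SVP in the gas phase, in free energy (low modes after Grimme, 1 atm), above the reactant at its lowest located minimum. With the other standard state I read a 51.8 kcal/mol barrier at ωB97M-V/def2-TZVP//B3LYP-D3(BJ)/def2-SVP in the gas phase, in free energy (low modes after Grimme, 1 M), above the reactant at its lowest located minimum.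

Next I ask where the count starts. The end of the path is a starting point of its own, and from there I get a 51.8 kcal/mol barrier at ωB97M-V/def2-TZVP//B3LYP-D3(BJ)/def2-SVP in the gas phase, in electronic energy, above the minimum at the reactant end of the path.

Now I turn to where the step leads. The first figure is a reaction energy of 7.9 kcal/mol at B3LYP-D3(BJ)/def2-SVP in the gas phase, in electronic energy, between the minima at the two ends of the path. The second is a reaction energy of 9.6 kcal/mol at ωB97M-V/def2-TZVP//B3LYP-D3(BJ)/def2-SVP in the gas phase, in electronic energy, between the minima at the two ends of the path. The third is a reaction energy of 10.7 kcal/mol at ωB97M-V/def2-TZVP//B3LYP-D3(BJ)/def2-SVP in the gas phase, in electronic energy, between the reactant and the product, each at its lowest located minimum. The blind forecast of 4.0 kcal/mol for the reaction energy in electronic energy between the reactant and the product, each at its lowest located minimum at ωB97M-V/def2-TZVP//B3LYP-D3(BJ)/def2-SVP in the gas phase was 6.7 kcal/mol too low.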